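`c1cncc(-c2ccc([C:5]3=[CH:10][C:1](=[O:6])[C:7](=[O:2])[O:8]3)cc2)c1>>c1cncc(-c2ccc([C:5]([CH:10]=[C:1]=[O:6])=[O:8])cc2)c1.[C-:7]#[O+:2]`

`O=C(c1ccc([C:5]2=[CH:10][C:1](=[O:6])[C:7](=[O:2])[O:8]2)cc1)C(F)(F)F>>O=C(c1ccc([C:5]([CH:10]=[C:1]=[O:6])=[O:8])cc1)C(F)(F)F.[C-:7]#[O+:2]`

The two reactions shown share their class: either one, taken from left to right as drawn, is a loss of carbon monoxide from a furan-2,3-dione to an alpha-oxoketene.

One swap separates the two: the substituent on the benzene ring is the 3-pyridyl group in the 3-pyridyl member and the trifluoroacetyl group in the trifluoroacetyl member. For both members, the left-hand side is one molecule, with a five-membered ring made of C5, C10, C1, C7 and O8. O6 is the carbonyl oxygen on C1, O2 the carbonyl oxygen on C7, and C5 carries the benzene ring. The right-hand side is two molecules: the open-chain alpha-oxoketene and carbon monoxide.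

Two bonds break, O8-C7 and C7-C1. That opens the ring and takes C7 and O2 off as carbon monoxide. No new bond joins atoms that were unconnected on the left; what the right-hand side has new is bond multiplicity. O8-C5 rises to a double bond, which makes C5 a ketone carbon. C1-C10 rises to a double bond, which gives the ketene chain C10, C1, O6. C7-O2 rises to a triple bond. C10-C5 drops to a single bond.

The changed group sits on none of these atoms and next to none of them. C5 is bonded to one carbon of the benzene ring, and the group stands on the ring carbon para to that one, on the left-hand side and on the right-hand side alike.

The structures of reactants and products were optimised once, in the gas phase, and both media use them; neither the kind of energy nor the level changes: each number is an electronic reaction energy at B3LYP-D3(BJ)/def2-SVP; which member has the lower, that is the more negative, reaction energy is said only for differences above 1.0 kcal/mol; a reaction energy is, for both members, the difference between the separate, relaxed molecules of the two sides, left-hand side subtracted from right-hand side.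

The reaction energies in the gas phase are 22.6 kcal/mol (the 3-pyridyl member) and 21.5 kcal/mol (the trifluoroacetyl member), so that the trifluoroacetyl member lies 1.1 kcal/mol lower.

Taken in a conductor-like polarizable continuum model of acetonitrile, the reaction energy is 24.2 kcal/mol in the 3-pyridyl member's case and 23.1 kcal/mol in the trifluoroacetyl member's; the two differ by 1.1 kcal/mol, with the trifluoroacetyl member the lower.

The difference, the trifluoroacetyl member's reaction energy less the 3-pyridyl member's, is what a formal exchange would cost or give: the trifluoroacetyl member's reaction forwards together with the 3-pyridyl member's backwards.

Putting the conductor-like model of acetonitrile in place of the gas phase shifts the 3-pyridyl member's reaction energy by +1.6 kcal/mol and the trifluoroacetyl member's by +1.6 kcal/mol: the difference stays at -1.1 kcal/mol, the same to the tenth.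

Within the class (341 counted pairs from 235 reactions), 0.4 kcal/mol is the median size of a difference's change, 1.7 kcal/mol that of a reaction energy's shift; in eight pairs out of ten the change is 1.0 kcal/mol or less; 196 pairs can be ranked in the gas phase, and in the conductor-like model of acetonitrile the ranking is unchanged in 185, reversed in 1 and lost, as too close, in 10; this pair was itself counted.

In the case of one more pair from this class, the difference in the conductor-like model of acetonitrile can be put equal to the one in the gas phase, a rule that is off by 1.0 kcal/mol or less eight times out of ten; in 185 of the 196 ranked pairs the lower member stays the same; one reaction energy alone shifts by 1.7 kcal/mol in the median, at least double the 0.4 kcal/mol of a difference; agreement between the two settings is counted; the accuracy of the continuum model is a separate matter.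

In this pair the difference is the same to the tenth at both settings, within the rule's 1.0 kcal/mol; the trifluoroacetyl member stays the lower member, in the gas phase and in the conductor-like model of acetonitrile.

How often such an estimate holds was counted on some computed cases of the class; for further cases it may hold less often.

With the geometries unchanged, a better level, ωB97M-V/def2-TZVP, gives gas-phase reaction energies of +14.4 kcal/mol for the 3-pyridyl member and +13.4 kcal/mol for the trifluoroacetyl member.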